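On seeing `CS[C:8](=[S:2])[O:7][C@H:1](C(=O)C(F)(F)F)[CH3:5]>>CS[C:8]([SH:2])=[O:7].O=C(C(F)(F)F)[CH:1]=[CH2:5]`, the forecaster reasoned that S2 should reach back and pluck H5 from C5 as C1-O7 lets go.

As drawn, from left to right, this step is a Chugaev elimination.

Reading the drawing: O7 joins C1 to C8, C8 carries S2 as a thione and also a methylthio group, and C1 carries the methyl carbon C5 and the trifluoromethyl ketone group. H5-S2 forms, while H5-C5 and C1-O7 break. C5-C1 rises to a double bond, O7-C8 rises to a double bond and C8-S2 drops to a single bond. That leaves `CSC(=O)S` and `C=CC(=O)C(F)(F)F`.

The forecaster reasoned that the barrier would come from opposing pulls. The forecaster thought the trifluoromethyl ketone on C1 strongly electron-withdrawing. Positive character at C1 would then be unwelcome as C1-O7 stretched, and that should raise the barrier. The forecaster judged H5 unactivated on its plain methyl carbon, so transfer to sulfur should be no easy matter either. Against that, the soft sulfur should be a decent acceptor for hydrogen, and the change from thione to carbonyl at C8 should give a strong pull. Conjugation of the new double bond with the ketone should recover some stabilization. The forecaster concluded that these effects would balance out into one definite figure for the barrier.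

For the geometry, the forecaster expected a strong stretch in C1-O7 and a lesser one in H5-C5, with H5 still closer to C5 than to S2. The forecaster concluded that heavy-atom cleavage would run ahead of hydrogen transfer with neither complete, and that the transition state would be central.

Now the computed geometry. At the transition state H5, C5, C1, O7, C8 and S2 form a ring of six atoms, and the ketone carbonyl group is s-cis to the forming C5-C1 double bond. The saddle point has a single imaginary frequency of 450i cm-1 and an angle H5-C5-C1-O7 of -8° at the transition state. The path has a single stage.

Take the carbon-hydrogen bond: the optimised structure has H5-C5 measuring 1.10 Å at the reactant end of the path and H5-C5 measuring 1.21 Å at the transition state. The forecast of 1.35 Å for H5-C5 was 0.14 Å too long.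

The carbon-oxygen bond comes next, with C1-O7 measuring 1.44 Å at the reactant end of the path and C1-O7 measuring 2.03 Å at the transition state. The forecast of 2.05 Å for C1-O7 was 0.02 Å too long, which counts as a hit.

The new partner of the hydrogen, S2, shows H5-S2 measuring 1.86 Å and H5-S2 measuring 1.35 Å at the product end of the path.

How is the motion shared out? H5-S2 makes up 50% of the stretching of the three forming and breaking bonds in the imaginary mode, C1-O7 makes up 29% of the stretching of the three forming and breaking bonds in the imaginary mode and H5-C5 makes up 21% of the stretching of the three forming and breaking bonds in the imaginary mode.

Bond orders next. Bond orders are Wiberg bond orders in the IAO basis and charges are IAO charges, at B3LYP-D3(BJ)/def2-SVP. The bond order of C1-O7 at the transition state, 0.34, is smaller than that of H5-C5, 0.64, and the forming bond has a bond order of 0.27 for H5-S2 at the transition state. The other bonds of the ring show a bond order of 1.28 for C5-C1, a bond order of 1.44 for O7-C8 and a bond order of 1.32 for C8-S2.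

At the oxygen, the calculation sets O7 with a charge of -0.31 e at the reactant end of the path beside O7 with a charge of -0.41 e at the transition state. At sulfur the same comparison gives S2 with a charge of -0.16 e at the reactant end of the path and S2 with a charge of -0.12 e at the transition state.

Now the progress of each bond. C1-O7 stands at 62% of its change in bond order, while H5-C5 stands at 33% of its change in bond order. H5-S2 stands at 28% of its change in bond order, and the three forming and breaking bonds have made 41% of their change in bond order on average. The blind forecast that the transition state would be central holds: this is a central transition state. C1-O7 is further along than H5-C5 at the transition state, and at the transition state, C1-O7 is further along than H5-S2. Along the path H5-C5 lags behind C1-O7, and along the path C1-O7 changes before H5-S2.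

On to the energy. Barriers are counted from the reactant at its lowest located minimum; unless something else is named they are given in electronic energy with zero-point energy, in the gas phase, at ωB97M-V/def2-TZVP//B3LYP-D3(BJ)/def2-SVP. The step as a whole has a reaction energy in electronic energy with zero-point energy between the separate, relaxed molecules of the two sides at ωB97M-V/def2-TZVP//B3LYP-D3(BJ)/def2-SVP in the gas phase that comes to 6.2 kcal/mol. The climb to the saddle point comes out as a barrier in electronic energy with zero-point energy above the reactant at its lowest located minimum at ωB97M-V/def2-TZVP//B3LYP-D3(BJ)/def2-SVP in the gas phase that comes to 40.4 kcal/mol. The blind forecast of 38.0 kcal/mol for the barrier in electronic energy with zero-point energy above the reactant at its lowest located minimum at ωB97M-V/def2-TZVP//B3LYP-D3(BJ)/def2-SVP in the gas phase was 2.4 kcal/mol too low.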